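Let me start with what is drawn. The shared reactant is `CC(C)/[CH:5]=[S+:1]/[O-:4]`. C5 carries an isopropyl group and a hydrogen, and it is double-bonded to S1, which also holds O4. One alkene is `Fc1ccccc1[CH:3]=[CH2:6]` and the other is `C1CC([CH:3]=[CH2:6])C1`. In both, C3 is the inner alkene carbon and C6 is the methylene end. I commit to the bonds: C5-C3 forms and O4-C6 forms. C5-S1 drops to a single bond, and C3-C6 drops to a single bond. The product ring has five atoms. For the first member the whole step reads `CC(C)/[CH:5]=[S+:1]/[O-:4].Fc1ccccc1[CH:3]=[CH2:6]>>CC(C)[C@H:5]1[S:1][O:4][CH2:6][C@@H:3]1c1ccccc1F`.

Now the one change. It sits directly on C3, an atom that gains a bond. C3 bears a 2-fluorophenyl group in one member and a cyclobutyl group in the other. C5, S1, O4 and C6 carry the same groups in both.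

What would a forecaster make of that from the structures alone? The forecaster reasoned that the 2-fluorophenyl ring would be conjugated with the double bond. It expected that conjugation to narrow the orbital gap to the shared reactant. It expected the cyclobutyl group to add nothing by conjugation. The forecaster pictured partial charge or radical character on C3 at the transition state, and it expected the aryl ring to spread that character. It concluded that the 2-fluorophenyl member would have the lower barrier, and it guessed how wide the gap would be.

Energies are given in electronic energy at ωB97M-V/def2-TZVP//B3LYP-D3(BJ)/def2-SVP in the gas phase, unless something else is named, and a barrier is counted from the separated molecules. The blind forecast that the 2-fluorophenyl member would have the lower barrier holds: the barrier in electronic energy above the separated molecules at ωB97M-V/def2-TZVP//B3LYP-D3(BJ)/def2-SVP in the gas phase for the cyclobutyl member, 22.2 kcal/mol, is higher than that for the 2-fluorophenyl member, 18.5 kcal/mol. On the size of the gap, the blind forecast of 2.5 kcal/mol for the gap by which the 2-fluorophenyl member would lie below the other, both barriers taken in electronic energy above the separated molecules at ωB97M-V/def2-TZVP//B3LYP-D3(BJ)/def2-SVP in the gas phase, came out 1.2 kcal/mol too small, which counts as a hit. Member against member, the calculation has it that the barrier in electronic energy above the separated molecules at ωB97M-V/def2-TZVP//B3LYP-D3(BJ)/def2-SVP in the gas phase of the 2-fluorophenyl member lies 3.7 kcal/mol below that of the cyclobutyl member.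

Next I look inside the two saddle points. Both are exo, with a ring of five reacting atoms. The group sits on C3. The bond I take up now is C5-C3. C5-C3 at the transition state of the cyclobutyl member, 2.23 Å, is shorter than that bond at the transition state of the 2-fluorophenyl member, 2.32 Å. Then I go to the other end of the alkene, where O4 meets C6. O4-C6 at the transition state of the 2-fluorophenyl member, 2.01 Å, is shorter than that bond at the transition state of the cyclobutyl member, 2.14 Å.

Distances alone will not do, and I need bond orders. The bond orders are of Wiberg's kind, in the IAO basis, at B3LYP-D3(BJ)/def2-SVP. The mean share of their change in bond order that the two forming bonds have made at the transition state of the cyclobutyl member, 36%, and that at the transition state of the 2-fluorophenyl member, 38%, are about the same. How evenly do the two new bonds grow? The synchronicity at the transition state of the 2-fluorophenyl member, 0.90, is smaller than that at the transition state of the cyclobutyl member, 0.96. I check the cyclobutyl member on its own: C5-C3 and O4-C6 are about equally far along at the transition state of the cyclobutyl member. Where do the saddle points stand on the path? The transition state is early in both members.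

Now I go to the end of the step. The reaction energy in electronic energy between the separate, relaxed molecules of the two sides at ωB97M-V/def2-TZVP//B3LYP-D3(BJ)/def2-SVP in the gas phase for the cyclobutyl member, -36.3 kcal/mol, is lower than that for the 2-fluorophenyl member, -35.1 kcal/mol. I also want the two barriers at the geometry's own level: the barrier in electronic energy above the separated molecules at B3LYP-D3(BJ)/def2-SVP in the gas phase for the cyclobutyl member, 11.1 kcal/mol, is higher than that for the 2-fluorophenyl member, 6.8 kcal/mol.

One question is left. Does the O4-C6 distance at the transition state go along with the barrier here?

In this pair the lower barrier in electronic energy above the separated molecules at ωB97M-V/def2-TZVP//B3LYP-D3(BJ)/def2-SVP in the gas phase goes with the shorter O4-C6 distance at the transition state.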